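Take the drawing and read off which groups sit at the reacting atoms: `C/C(c1cccnc1)=[C:4]1/[CH2:5][C:7](=O)[O:6]1>>CC(c1cccnc1)=[C:4]=[CH2:5].O=[C:7]=[O:6]`. As drawn, from left to right, this step is a loss of carbon dioxide from a 4-alkylidene beta-lactone to an allene. What do you see in the reactant? You see a four-membered ring of three carbons and one oxygen. C4 carries an exocyclic double bond, and the other carbon of that bond bears a methyl group and a pyridine ring, attached through a carbon one atom removed from the carbon next to the ring nitrogen. C5 is a methylene carbon with two hydrogens, bonded to C4 and C7. C7 is the carbonyl carbon, with its exocyclic oxygen, and it is bonded to the ring oxygen O6, which is bonded to C4. Which bonds change? C5-C7 breaks and O6-C4 breaks. C5-C4 rises to a double bond, and you get the allene, with C4 as its middle carbon and C5 as its methylene end. C7-O6 rises to a double bond, and C7 leaves with its two oxygens as carbon dioxide. A solvent model enters by single points alone, on the geometries optimised in the gas phase; the level is B3LYP-D3(BJ)/def2-SVP throughout, and the kind of energy is electronic; as its zero a barrier has the reactant at its lowest located minimum. For this step a barrier of 47.7 kcal/mol in the gas phase stands beside one of 46.6 kcal/mol in a conductor-like polarizable continuum model of toluene; that makes a shift of -1.1 kcal/mol. With 60 steps of this class counted, the same change of medium shifts the barrier by -1.1 kcal/mol in the median, and by -1.9 kcal/mol to -0.2 kcal/mol in eight of ten; this step is one of the counted; it lies within that span. If a further step of this class is in question, to get the barrier in the conductor-like model of toluene, take 1.1 kcal/mol off the one in the gas phase; the margin on that is 0.9 kcal/mol, the farthest that the span runs from its median; the margin tells how well the one medium's barrier can stand in for the other's, nothing on the continuum model's accuracy; with 0.9 kcal/mol of margin on 1.1 kcal/mol, eight cases of ten share the sign of the shift, while its size runs from -1.9 kcal/mol to -0.2 kcal/mol. For the step at hand, 47.7 kcal/mol less 1.1 kcal/mol gives 46.6 kcal/mol, the very value computed in the conductor-like model of toluene, to the tenth; the barrier in the gas phase, left as it is, lies 1.1 kcal/mol from the value computed in the conductor-like model of toluene.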